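What happens in `[H]/[N:8]=[C:5]([O:6]C)/[C:3](C)=[C:4](/C)O>>C[O:6][C:4](C)(O)[C:3](C)=[C:5]=[NH:8]`, and how high is its barrier?

Let us read the drawing patiently, atom by atom. On the left, C5 carries the methoxy oxygen O6 and is double-bonded to N8, which bears a hydrogen. Its neighbour C3 carries a methyl group and is double-bonded to C4. C4 carries a methyl group and a hydroxyl group. On the right, C4 holds O6, the hydroxyl group and the methyl group, while C5 is double-bonded to both C3 and N8. So the methoxy group has moved from C5 to C4, across C3. C4-O6 forms, C5-O6 breaks, C4-C3 drops to a single bond and C5-C3 rises to a double bond. C5-N8 is drawn double on both sides.

What would one expect from these structures alone? The forecaster pictured O6 bridging C4 and C5 in a four-centre arrangement. The forecaster reasoned that the transition state should carry substantial charge separation. It reasoned that C5-O6 would loosen first, and it expected C4-O6 to close only as the oxygen swings across. The forecaster judged the step clearly uphill, and it concluded that the transition state should be late. The barrier should lie in the range of thermal shifts of an alkoxy group. The forecaster concluded that the path should have one transition state and no intermediate.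

Now we can follow the path itself, from the reactant end. The level is B3LYP-D3(BJ)/def2-SVP in the gas phase and the energies are given in electronic energy, unless something else is named; a barrier is counted from the minimum at the reactant end of the path. By bond order is meant the Wiberg bond order in the IAO basis, by charge the IAO charge. Look at O6 and its two carbons, C4 and C5. 25% into the stretch of the path in which the bonds change, the electronic energy at B3LYP-D3(BJ)/def2-SVP in the gas phase stands at 41.9 kcal/mol above the minimum at the reactant end of the path; C4-O6 is 2.31 Å long (bond order 0.05), C5-O6 is 1.43 Å long (0.91).

Where does the transition state lie? The transition state comes at 54% of the stretch of the path in which the bonds change. At that saddle point the calculation gives a barrier of 56.2 kcal/mol in electronic energy above the minimum at the reactant end of the path at B3LYP-D3(BJ)/def2-SVP in the gas phase. Right beside it stands a barrier of 57.8 kcal/mol in electronic energy above the minimum at the reactant end of the path at ωB97M-V/def2-TZVP//B3LYP-D3(BJ)/def2-SVP in the gas phase. As to the height, the blind forecast of 42.0 kcal/mol for the barrier in electronic energy above the minimum at the reactant end of the path at B3LYP-D3(BJ)/def2-SVP in the gas phase was 14.2 kcal/mol too low. Concerning the position of the saddle point, the blind forecast that the transition state would be late does not hold: judged by how far the bond changes have come, the transition state is central.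

And do C4-O6 and C5-O6 change together or one after the other? C4-O6 reaches half of its change at 57% of the stretch of the path in which the bonds change, and C5-O6 reaches half of its change at 58% of that stretch. For the sequence of these two bonds, the blind forecast that C5-O6 would change before C4-O6 along the path stays open: the calculation does not settle it. The forecast that the path would run in one stage holds: the path has a single stage.

Now return to O6, with C4-O6 and C5-O6 once more in view. 99% into the stretch of the path in which the bonds change, the electronic energy at B3LYP-D3(BJ)/def2-SVP in the gas phase stands at 25.4 kcal/mol above the minimum at the reactant end of the path; C4-O6 is 1.46 Å long (bond order 0.88), C5-O6 is 2.30 Å long (0.04).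

At 99% of that stretch the path is not yet at its end: the energy there lies 12.3 kcal/mol above the minimum at the product end of the path. The calculation gives a 13.1 kcal/mol reaction energy in electronic energy between the minima at the two ends of the path at B3LYP-D3(BJ)/def2-SVP in the gas phase.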